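Look at what somebody sees who has only the structures: `c1cc2n[c:6]([Cl:2])c(-c3c4cc(OC)ccc4n(c3/C=C/C(OCC)=O)C(C)C)nc2cc1.C[NH:9]C>>O=C(/C=C/c1c(-c2nc3c(cccc3)n[c:6]2[NH+:9](C)C)c2cc(ccc2n1C(C)C)OC)OCC.[Cl-:2]`. The step is an attack of a neutral amine on a chlorine-bearing heteroaryl carbon.

What was the forecaster's first thought? The forecaster thought that C6 would be strongly activated by the ring nitrogen next to it. It reasoned that the second ring nitrogen and the fused benzene ring would help to carry negative charge. The forecaster judged that the indole substituent on the neighbouring ring carbon would leave attack at C6 open.

You can read two changes off the drawing: C6-N9 forms and C6-Cl2 breaks. In the product N9 carries a positive charge and a hydrogen, and the chlorine has left as chloride.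

How would those two bonds look at the saddle point? The forecaster expected one transition state, or one barely separated from an addition step. The forecaster reasoned that the neutral amine would have to come close before the ring accepted charge, so the transition state should be fairly late in C6-N9. It expected C6-Cl2 to be clearly stretched as chloride began to depart. It also expected the proton on N9 to lean toward the departing chlorine, which should give electrostatic relief.

And what would all this cost you in energy? The forecaster reasoned that the electronic cost of the attack would be joined by a further free-energy cost for bringing two molecules together at standard pressure.

Now for the calculation. Both geometries and energies were obtained with OrbMol v2, a neural network potential. Keep one convention in mind: barriers start from the separated molecules, as gas-phase free energy (298 K and 1 atm, Grimme's treatment of low modes), except where stated.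

How high is the step? It has a barrier that comes to 32.0 kcal/mol. The blind forecast of 35.0 kcal/mol for the barrier ended up 3.0 kcal/mol too high. One starting conformer underlies the barrier.

Now the geometry, with a word on terms: GFN2-xTB supplied the Wiberg bond orders and the charges. What do you find at the transition state? It has a C6-N9 bond order of 0.59 in the transition structure and a C6-Cl2 bond order of 0.76.

Take the bond to nitrogen. On the product side you find C6-N9 of length 1.46 Å at the product end of the path. The saddle point shows C6-N9 at 1.72 Å at the saddle point. The forecast of 1.70 Å for C6-N9 lay 0.02 Å too short.

And the bond to chlorine? In the reactant you find a C6-Cl2 length of 1.74 Å in the path's first minimum. The optimised saddle point shows C6-Cl2 measuring 1.91 Å in the transition state. The forecast of 2.15 Å for C6-Cl2 proved 0.24 Å too long. The potential stands in for ωB97M-V with def2-TZVPD. To agree with DFT on steps of this kind, the energy of the saddle point was lowered by three tenths of a kcal/mol.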